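Which bonds have to be made and broken in `Fc1ccc(/[CH:9]=[CH:1]/[CH:7]=[CH2:8])cc1.FC[CH:6]=[O:2]>>FC[C@H:6]1[C@H:9](c2ccc(F)cc2)[CH:1]=[CH:7][CH2:8][O:2]1`? C9-C6 forms. C8-O2 forms. C6-O2 drops to a single bond, C9-C1 drops to a single bond, C7-C8 drops to a single bond, and C1-C7 rises to a double bond. I walk round the product ring atom by atom: O2, C6, C9, C1, C7, C8, then back to O2. That makes a ring of six atoms as drawn. The fluoromethyl group stays on C6. The fluorophenyl group stays on C9.

As drawn, from left to right, this step is a hetero-Diels-Alder reaction of a diene with a heterodienophile.

Now the saddle point. There the reacting atoms form a ring of six atoms, and the shape of the transition state is exo. I take the saddle point and the minima on both sides as B3LYP-D3(BJ)/def2-SVP optimised them. Every other level I look at is a single point on those structures. Three questions stay open. How high is the barrier at each level? How far does each level shift it from the geometry's own level? What reaction energy comes with it?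

I start with the geometry's own level. Unless the sentence names something else, read every energy as electronic energy at B3LYP-D3(BJ)/def2-SVP in the gas phase and every barrier as measured from the separated molecules. For this step the calculation gives a barrier that comes to 20.2 kcal/mol above the separated molecules, in electronic energy at B3LYP-D3(BJ)/def2-SVP in the gas phase. The step as a whole comes with a reaction energy that comes to -23.9 kcal/mol between the separate, relaxed molecules of the two sides, in electronic energy at B3LYP-D3(BJ)/def2-SVP in the gas phase.

I go one level at a time. Next comes PBE0-D3(BJ)/def2-SVP, which shares its basis set with the geometry's own level. What does it make of the barrier? The saddle point carries a barrier that comes to 18.7 kcal/mol above the separated molecules, in electronic energy at PBE0-D3(BJ)/def2-SVP//B3LYP-D3(BJ)/def2-SVP in the gas phase. Where does the step end? The two sides stand at a reaction energy that comes to -32.2 kcal/mol between the separate, relaxed molecules of the two sides, in electronic energy at PBE0-D3(BJ)/def2-SVP//B3LYP-D3(BJ)/def2-SVP in the gas phase. What is the shift? From B3LYP-D3(BJ)/def2-SVP to PBE0-D3(BJ)/def2-SVP//B3LYP-D3(BJ)/def2-SVP the barrier, counted from the separated molecules, falls by 1.5 kcal/mol; both barriers are in electronic energy in the gas phase.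

Now I change the basis set. Two levels share one here, and I take M06-2X/6-311+G(d,p) ahead of its partner. The saddle point carries a barrier that comes to 24.2 kcal/mol above the separated molecules, in electronic energy at M06-2X/6-311+G(d,p)//B3LYP-D3(BJ)/def2-SVP in the gas phase. For the two sides I note a reaction energy that comes to -26.7 kcal/mol between the separate, relaxed molecules of the two sides, in electronic energy at M06-2X/6-311+G(d,p)//B3LYP-D3(BJ)/def2-SVP in the gas phase. I write the shift down at once. From B3LYP-D3(BJ)/def2-SVP to M06-2X/6-311+G(d,p)//B3LYP-D3(BJ)/def2-SVP the barrier, counted from the separated molecules, rises by 4.0 kcal/mol; both barriers are in electronic energy in the gas phase.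

The partner is ωB97X-D/6-311+G(d,p). Its entry for the saddle point is a barrier that comes to 26.4 kcal/mol above the separated molecules, in electronic energy at ωB97X-D/6-311+G(d,p)//B3LYP-D3(BJ)/def2-SVP in the gas phase. The two sides come out with a reaction energy that comes to -24.6 kcal/mol between the separate, relaxed molecules of the two sides, in electronic energy at ωB97X-D/6-311+G(d,p)//B3LYP-D3(BJ)/def2-SVP in the gas phase. Same question again: what is the shift? From B3LYP-D3(BJ)/def2-SVP to ωB97X-D/6-311+G(d,p)//B3LYP-D3(BJ)/def2-SVP the barrier, counted from the separated molecules, rises by 6.2 kcal/mol; both barriers are in electronic energy in the gas phase.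

One level remains, ωB97M-V/def2-TZVP, with a basis set of its own. How high is the barrier there? The saddle point carries a barrier that comes to 26.0 kcal/mol above the separated molecules, in electronic energy at ωB97M-V/def2-TZVP//B3LYP-D3(BJ)/def2-SVP in the gas phase. And the two sides? I note a reaction energy that comes to -25.6 kcal/mol between the separate, relaxed molecules of the two sides, in electronic energy at ωB97M-V/def2-TZVP//B3LYP-D3(BJ)/def2-SVP in the gas phase. Last comes the shift. From B3LYP-D3(BJ)/def2-SVP to ωB97M-V/def2-TZVP//B3LYP-D3(BJ)/def2-SVP the barrier, counted from the separated molecules, rises by 5.8 kcal/mol; both barriers are in electronic energy in the gas phase.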